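Student: How high is the barrier for `Cl[C:3](=[CH2:9])[CH:8]=[O:4].C1[CH:1]=[CH:7]1>>Cl[C:3]1=[CH:8][O:4][C@H:7]2C[C@H:1]2[CH2:9]1`, and what does each level of theory make of it?

Tutor: Begin with the drawn structures. In `Cl[C:3](=[CH2:9])[CH:8]=[O:4]` the carbon C3 carries a chlorine atom, a double bond to the methylene end C9 and a single bond to the aldehyde carbon C8, which is doubly bonded to O4. In `C1[CH:1]=[CH:7]1` the atoms C1 and C7 share the double bond of a three-membered ring, and one methylene group bridges them. The product `Cl[C:3]1=[CH:8][O:4][C@H:7]2C[C@H:1]2[CH2:9]1` tells which bonds must change. C9-C1 forms and O4-C7 forms. C3-C8 rises to a double bond. C9-C3, C8-O4 and C1-C7 each drop to a single bond. The three-membered ring stays in place and is now joined to a new six-membered ring that holds the oxygen atom. At the saddle point the reacting atoms form a ring of six atoms, and the approach is exo.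

What does the climb to that saddle point cost, and what does the step give back? To speak of energies we need a convention: the level is B3LYP-D3(BJ)/def2-SVP in the gas phase and the energies are given in electronic energy, unless something else is named; a barrier is counted from the separated molecules. The saddle point and the minima on both sides were optimised at that level, and every other level is a single point on those structures. The optimisation's own level yields an 8.3 kcal/mol barrier in electronic energy above the separated molecules at B3LYP-D3(BJ)/def2-SVP in the gas phase. The step as a whole has a reaction energy of -57.9 kcal/mol in electronic energy between the separate, relaxed molecules of the two sides at B3LYP-D3(BJ)/def2-SVP in the gas phase.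

What happens when the level is changed? Start with the sibling that keeps the basis set: in electronic energy in the gas phase, the change from B3LYP-D3(BJ)/def2-SVP to B3LYP/def2-SVP//B3LYP-D3(BJ)/def2-SVP raises the barrier, counted from the separated molecules, by 6.1 kcal/mol. The result is a 14.5 kcal/mol barrier in electronic energy above the separated molecules at B3LYP/def2-SVP//B3LYP-D3(BJ)/def2-SVP in the gas phase. Next, the other basis set: in electronic energy in the gas phase, the change from B3LYP-D3(BJ)/def2-SVP to B3LYP-D3(BJ)/def2-TZVP//B3LYP-D3(BJ)/def2-SVP raises the barrier, counted from the separated molecules, by 2.4 kcal/mol. There the single points give a 10.8 kcal/mol barrier in electronic energy above the separated molecules at B3LYP-D3(BJ)/def2-TZVP//B3LYP-D3(BJ)/def2-SVP in the gas phase, along with a reaction energy of -51.6 kcal/mol in electronic energy between the separate, relaxed molecules of the two sides at B3LYP-D3(BJ)/def2-TZVP//B3LYP-D3(BJ)/def2-SVP in the gas phase. Then another functional name: in electronic energy in the gas phase, the change from B3LYP-D3(BJ)/def2-SVP to PBE0-D3(BJ)/def2-SVP//B3LYP-D3(BJ)/def2-SVP lowers the barrier, counted from the separated molecules, by 1.3 kcal/mol. The saddle point then stands at a 7.1 kcal/mol barrier in electronic energy above the separated molecules at PBE0-D3(BJ)/def2-SVP//B3LYP-D3(BJ)/def2-SVP in the gas phase. Two levels remain, which share a functional name. For one, in electronic energy in the gas phase, the change from B3LYP-D3(BJ)/def2-SVP to ωB97X-D/6-311+G(d,p)//B3LYP-D3(BJ)/def2-SVP raises the barrier, counted from the separated molecules, by 6.0 kcal/mol. For the other, in electronic energy in the gas phase, the change from B3LYP-D3(BJ)/def2-SVP to ωB97X-D/def2-TZVP//B3LYP-D3(BJ)/def2-SVP raises the barrier, counted from the separated molecules, by 7.1 kcal/mol.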